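The bonds to make, break or alter in `CC1(O)C[O:9][CH2:7]1>>C[C@@]1(O)C[O+:9]=[C-:7]1.[H][H]` run among four named atoms: H7a-H7b, C7-H7a, C7-H7b and C7-O9. A class here gathers steps in which the same bonds change; in this step a hydrogen-hydrogen bond forms, two carbon-hydrogen bonds break and a carbon-oxygen single bond becomes a double bond; its fellow members are steps that start from one molecule, from two public data sets, recomputed here. The sorting looks at the changing bonds and at which of them share an atom, at nothing beyond in the molecule; the members hold up to 8 non-hydrogen atoms.

The reactant is an oxetane, a saturated four-membered ring of one oxygen and three carbons. One ring carbon carries a methyl group and a hydroxyl group, and a methylene group stands on either side of it. The ring oxygen, O9, joins those two methylene carbons. C7 is one of them: it is bonded to O9 and to the carbon with the methyl and hydroxyl groups, and its two hydrogens are H7a and H7b. Both hydrogens leave C7 in the same step: C7-H7a breaks, C7-H7b breaks and H7a-H7b forms, so they depart as one molecule of dihydrogen, the second product. No partner takes part: one molecule goes in and two come out. In the ring product, C7-O9 rises to a double bond. C7 now bears no hydrogen and carries a formal negative charge, and O9 carries a formal positive charge.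

Both barriers count from the minimum at the reactant end of the path, at B3LYP-D3(BJ)/def2-SVP in the gas phase, with geometries and harmonic frequencies of that level; in this class one molecule passes through the saddle point. To the electronic barrier is added the change in zero-point energy, the energy that a molecule's vibrations keep even at absolute zero. The electronic barrier of this step, 89.3 kcal/mol, becomes 82.5 kcal/mol with zero-point energy: the correction amounts to -6.8 kcal/mol. Counted over 64 of the class's steps, the correction has a median of -6.6 kcal/mol; the middle four fifths reach from -7.0 kcal/mol to -6.3 kcal/mol; the step told here lies inside that range. With 6.6 kcal/mol taken off, the electronic barrier met the barrier with zero-point energy within 0.4 kcal/mol in at least four of five counted steps; the same serves for a further step of the class. Here: 89.3 kcal/mol less 6.6 kcal/mol leaves 82.7 kcal/mol, against 82.5 kcal/mol computed: 0.2 kcal/mol apart, inside the margin.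

How often such an estimate holds was counted on some computed cases of the class; for further cases it may hold less often.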